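`F[C:9]([CH:8]=[CH2:2])=[CH2:4].CO[C:5]1=[CH:1]CCC1=O`

I start with the ring in which the bonds change. At the saddle point the reacting atoms form a ring of six: C2, C8, C9, C4, C1, C5. The approach is exo.

The two partners are `F[C:9]([CH:8]=[CH2:2])=[CH2:4]` and `CO[C:5]1=[CH:1]CCC1=O`. In one of them C9 bears the fluorine, and C2 and C4 are its two methylene ends. In the other, C5 bears the methoxy group and is joined to the carbonyl carbon, while C1 bears a hydrogen.

Now I go round the ring. C2-C5 forms. C4-C1 forms. That makes two new bonds. C2-C8 drops to a single bond. C9-C4 drops to a single bond. C5-C1 drops to a single bond. C8-C9 rises to a double bond. What comes out is `CO[C@@:5]12C(=O)CC[C@@H:1]1[CH2:4][C:9](F)=[CH:8][CH2:2]2`, a six-membered carbocycle joined to the five-membered ketone along the bond between C5 and C1.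

The saddle point and the minima on both sides were optimised at B3LYP-D3(BJ)/def2-SVP. Every other level is a single point on those same structures.

What is open? How high is the barrier at each level? What does each level give for the reaction energy? By how much does each barrier differ from the one at the geometry's own level?

I need a convention before any energy: what follows is electronic energy at B3LYP-D3(BJ)/def2-SVP in the gas phase wherever nothing else is named, with each barrier counted from the separated molecules.

Barriers come before anything else. Level by level, with the saddle point and the minima on both sides kept as optimised at B3LYP-D3(BJ)/def2-SVP, the barrier in electronic energy above the separated molecules in the gas phase comes to 13.9 kcal/mol at B3LYP-D3(BJ)/def2-SVP, 18.8 kcal/mol at B3LYP-D3(BJ)/def2-TZVP, 12.5 kcal/mol at PBE0-D3(BJ)/def2-SVP and 16.5 kcal/mol at PBE0-D3(BJ)/def2-TZVP.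

Next the reaction energies, in the same order of levels. The geometry's own level yields a -37.7 kcal/mol reaction energy in electronic energy between the separate, relaxed molecules of the two sides at B3LYP-D3(BJ)/def2-SVP in the gas phase. The second level has a -29.4 kcal/mol reaction energy in electronic energy between the separate, relaxed molecules of the two sides at B3LYP-D3(BJ)/def2-TZVP//B3LYP-D3(BJ)/def2-SVP in the gas phase. For the third the result is a -46.9 kcal/mol reaction energy in electronic energy between the separate, relaxed molecules of the two sides at PBE0-D3(BJ)/def2-SVP//B3LYP-D3(BJ)/def2-SVP in the gas phase. The fourth comes to a -39.7 kcal/mol reaction energy in electronic energy between the separate, relaxed molecules of the two sides at PBE0-D3(BJ)/def2-TZVP//B3LYP-D3(BJ)/def2-SVP in the gas phase.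

Now the shifts against the geometry's own level. Going from B3LYP-D3(BJ)/def2-SVP to B3LYP-D3(BJ)/def2-TZVP//B3LYP-D3(BJ)/def2-SVP, in electronic energy in the gas phase, raises the barrier, counted from the separated molecules, by 4.9 kcal/mol. Going from B3LYP-D3(BJ)/def2-SVP to PBE0-D3(BJ)/def2-SVP//B3LYP-D3(BJ)/def2-SVP, in electronic energy in the gas phase, lowers the barrier, counted from the separated molecules, by 1.4 kcal/mol. Going from B3LYP-D3(BJ)/def2-SVP to PBE0-D3(BJ)/def2-TZVP//B3LYP-D3(BJ)/def2-SVP, in electronic energy in the gas phase, raises the barrier, counted from the separated molecules, by 2.6 kcal/mol.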